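Trust nothing yet but the drawing. The reaction as drawn is `FC(F)(F)[C:5]#[N+:1][S-:9].CN(c1ccccc1)[C:8]#[N:6]>>CN(c1ccccc1)[c:8]1[s:9][n:1][c:5](C(F)(F)F)[n:6]1`. In the nitrile sulfide, C5 carries a trifluoromethyl group and is triply bonded to N1. N1 bears the formal positive charge and is joined to S9, which bears the formal negative charge and has no other neighbour. In the nitrile, C8 carries a nitrogen with a methyl group and a phenyl group on it, and C8 is triply bonded to N6, which has no other neighbour. On the right-hand side, C5, N1, S9, C8 and N6 all stand in one ring. S9 sits between C8 and N1, and N6 sits between C8 and C5. The trifluoromethyl group stays on C5, and the nitrogen with its methyl and phenyl groups stays on C8. To make that ring, two new bonds must form, C5-N6 and S9-C8. The bonds C5-N1 and N6-C8, drawn triple on the left, remain in the ring as links between the same atoms.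

As drawn, from left to right, this step is a 1,3-dipolar cycloaddition of a nitrile sulfide to a nitrile.

A sceptic wants the terms settled before any figure: unless something else is named, an energy here is an electronic energy at B3LYP-D3(BJ)/def2-SVP in the gas phase, and a barrier is counted from the complex of the two partners. By bond order is meant the Wiberg bond order in the IAO basis, by charge the IAO charge.

Where does the transition state lie? The transition state lies at 22% of the stretch of the path in which the bonds change. The two bonds to inspect there are C5-N6 and S9-C8. At 22% of the stretch of the path in which the bonds change the electronic energy at B3LYP-D3(BJ)/def2-SVP in the gas phase is 10.2 kcal/mol above the complex of the two partners, with C5-N6 at 1.96 Å (bond order 0.35), S9-C8 at 3.04 Å (0.13).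

How high is the barrier, then? The climb comes out as a 10.2 kcal/mol barrier in electronic energy above the complex of the two partners at B3LYP-D3(BJ)/def2-SVP in the gas phase, with a 12.4 kcal/mol barrier in electronic energy above the complex of the two partners at ωB97M-V/def2-TZVP//B3LYP-D3(BJ)/def2-SVP in the gas phase beside it.

How far have the bond changes come at that saddle point? Judged by how far the bond changes have come at the transition state, 20% on average (under 40% early, over 60% late), the transition state is early; the per cent of the stretch says where it lies on the way, which is another measure.

Do C5-N6 and S9-C8 change together, or one after the other? Along the path S9-C8 lags behind C5-N6. C5-N6 reaches half of its change at 35% of the stretch of the path in which the bonds change, and S9-C8 reaches half of its change at 62% of that stretch. The path runs in one stage.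

And what has become of S9-C8, the bond between the sulfur and the nitrile carbon, on the far side of the saddle point? At 75% of the stretch of the path in which the bonds change the electronic energy at B3LYP-D3(BJ)/def2-SVP in the gas phase is 27.7 kcal/mol below the complex of the two partners, with C5-N6 at 1.40 Å (bond order 1.11), S9-C8 at 2.30 Å (0.70). At 75% of that stretch the path is not yet at its end: the energy there lies 30.9 kcal/mol above the minimum at the product end of the path. The calculation gives a reaction energy in electronic energy between the minima at the two ends of the path at B3LYP-D3(BJ)/def2-SVP in the gas phase that comes to -58.6 kcal/mol.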